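Note to self: start from what is drawn in `CN(C)C(=O)[CH:7]=[N+:4]=[N-:2].COCC[C:3]#[CH:1]>>COCC[C:3]1=[CH:1][N:2]=[N:4][C@H:7]1C(=O)N(C)C`. C7 carries one hydrogen and the dimethylamide group, and it is double-bonded to N4, which bears the formal plus charge. N2, at the end of the diazo unit, bears the formal minus charge. C3 carries the methoxyethyl chain and C1 carries one hydrogen, and a triple bond joins the two.

As drawn, from left to right, this step is a 1,3-dipolar cycloaddition of a diazo compound to an alkyne.

Reading the product off the drawing: C7-C3 forms, N2-C1 forms, and a ring of five atoms closes through C7, C3, C1, N2 and N4. C7-N4 drops to a single bond, and C3-C1 is drawn as a double bond in the product.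

How high should the climb be, going by the structures alone? The forecaster reasoned that the dimethylamide group would stabilise the dipole by conjugation and that this conjugation would be lost on the way up. It reasoned that the methoxyethyl chain would give no strong electronic bias, which should leave the two partners poorly matched. It also expected C7-C3 to bring the amide group and the chain close, at some further cost. The forecaster reasoned that two new sigma bonds in place of pi bonds should make the step strongly downhill, and it expected the lost conjugation to temper that.

The setting, unless another is named: electronic energy, ωB97M-V/def2-TZVP//B3LYP-D3(BJ)/def2-SVP, the gas phase, with a barrier measured from the separated molecules.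

For the saddle point of this step, the calculation gives a barrier that comes to 21.5 kcal/mol in electronic energy above the separated molecules at ωB97M-V/def2-TZVP//B3LYP-D3(BJ)/def2-SVP in the gas phase. As for the height of the climb, the blind forecast of 23.0 kcal/mol for the barrier in electronic energy above the separated molecules at ωB97M-V/def2-TZVP//B3LYP-D3(BJ)/def2-SVP in the gas phase turned out 1.5 kcal/mol too high, which counts as a hit.

How much depends on the level?

Level after level on the same structures (the saddle point and the minima on both sides, from B3LYP-D3(BJ)/def2-SVP), the barrier in electronic energy above the separated molecules in the gas phase reads 15.7 kcal/mol at B3LYP-D3(BJ)/def2-SVP, 23.0 kcal/mol at M06-2X/def2-TZVP, 15.6 kcal/mol at PBE0-D3(BJ)/def2-SVP and 21.5 kcal/mol at ωB97M-V/def2-TZVP. Against the level that made the geometries, from B3LYP-D3(BJ)/def2-SVP to M06-2X/def2-TZVP//B3LYP-D3(BJ)/def2-SVP the barrier, counted from the separated molecules, rises by 7.3 kcal/mol; both barriers are in electronic energy in the gas phase. For the second comparison, from B3LYP-D3(BJ)/def2-SVP to PBE0-D3(BJ)/def2-SVP//B3LYP-D3(BJ)/def2-SVP the barrier, counted from the separated molecules, moves by 0.1 kcal/mol: the two values count as about the same; both barriers are in electronic energy in the gas phase.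

Solvent comes last, with two continuum models for each of two solvents. The barrier, counted from the separated molecules, rises by 3.3 kcal/mol on the way from the gas phase into a conductor-like polarizable continuum model of acetonitrile, at B3LYP-D3(BJ)/def2-SVP, in electronic energy; the barrier, counted from the separated molecules, rises by 3.0 kcal/mol on the way from the gas phase into the SMD (solvation model based on density) continuum model of acetonitrile, at B3LYP-D3(BJ)/def2-SVP, in electronic energy. Next, the barrier, counted from the separated molecules, rises by 1.7 kcal/mol on the way from the gas phase into a conductor-like polarizable continuum model of toluene, at B3LYP-D3(BJ)/def2-SVP, in electronic energy; the barrier, counted from the separated molecules, rises by 1.8 kcal/mol on the way from the gas phase into the SMD (solvation model based on density) continuum model of toluene, at B3LYP-D3(BJ)/def2-SVP, in electronic energy.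

Now, where the step leads. The path ends with a -47.5 kcal/mol reaction energy in electronic energy between the minima at the two ends of the path at ωB97M-V/def2-TZVP//B3LYP-D3(BJ)/def2-SVP in the gas phase. The same two minima show a -43.6 kcal/mol reaction energy in electronic energy between the minima at the two ends of the path at B3LYP-D3(BJ)/def2-SVP in the gas phase. The two sides, taken apart, show a -52.3 kcal/mol reaction energy in electronic energy between the separate, relaxed molecules of the two sides at ωB97M-V/def2-TZVP//B3LYP-D3(BJ)/def2-SVP in the gas phase. The blind forecast of -40.0 kcal/mol for the reaction energy in electronic energy between the separate, relaxed molecules of the two sides at ωB97M-V/def2-TZVP//B3LYP-D3(BJ)/def2-SVP in the gas phase turned out 12.3 kcal/mol too high.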